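The bonds to be made and broken are read from the labelled reaction `CC[CH2:7][N:3]1C[CH2:6]1>>CC[CH-:7][N+:3]1=[CH:6]C1.[H][H]`. The bonds that change in this step: a hydrogen-hydrogen bond forms, two carbon-hydrogen bonds break and a carbon-nitrogen single bond becomes a double bond; the members of its class, steps that start from one molecule, drawn from two public data sets and recomputed here, share this pattern. In the steps of one class the same bonds change and the same ones share an atom; the members have at most 7 non-hydrogen atoms.

The reactant is an aziridine: a three-membered ring of one nitrogen and two carbons, with a propyl chain on the nitrogen. The ring nitrogen is N3, which carries three single bonds and no formal charge. C7 is the methylene carbon of the propyl chain attached to N3; besides H7, it bears a second hydrogen and an ethyl group. C6 is a ring methylene carbon, bonded to N3 and to the other ring carbon, and besides H6 it bears a second hydrogen. The two departing hydrogens therefore stand on two different carbons, both attached to N3, one outside the ring and one inside it. C7-H7 and C6-H6 break, and H7-H6 forms, giving dihydrogen as the second product. In the organic product, N3 carries a formal positive charge and a drawn double bond to C6, which now bears one hydrogen, while C7 carries a formal negative charge and bears one hydrogen and the ethyl group.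

Barriers from the minimum at the reactant end of the path, in electronic energy, in the gas phase, on geometries optimised at B3LYP-D3(BJ)/def2-SVP. This step's barrier is 79.7 kcal/mol at B3LYP-D3(BJ)/def2-SVP and 88.2 kcal/mol at ωB97M-V/def2-TZVP: it moves by +8.5 kcal/mol. The 49 steps of its class computed alike show +8.4 kcal/mol in the median for that change, eight of ten between +6.3 kcal/mol and +10.4 kcal/mol: this step lies inside that span. To estimate the barrier at ωB97M-V/def2-TZVP of a next step computed alike, take its barrier at B3LYP-D3(BJ)/def2-SVP, add the median of the class and keep 2.1 kcal/mol as allowance; eight of ten or more of the counted steps lay inside. Taken as it is, this step's barrier at B3LYP-D3(BJ)/def2-SVP misses the one at ωB97M-V/def2-TZVP by 8.5 kcal/mol; with the median added it reads 88.1 kcal/mol and misses by 0.1 kcal/mol: within the allowance. This step is one of the 49 steps counted.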